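`O=[C:4]([NH2:1])[C@H:7]1CO1`

Which bonds have to be made and broken among N1, H1, C4 and C7? Take the reaction as drawn: `O=[C:4]([NH2:1])[C@H:7]1CO1>>C1O[CH2:7]1.O=[C:4]=[NH:1]`. The steps of one class all share one pattern of changing bonds between the same elements; in this step a carbon-hydrogen bond forms, a carbon-carbon bond breaks, a hydrogen-nitrogen bond breaks and a carbon-nitrogen single bond becomes a double bond; the members are steps that start from one molecule, taken from two public data sets and computed anew. In the steps of one class the same bonds change and the same ones share an atom; the members have at most 9 non-hydrogen atoms.

What are you starting from? The reactant is a primary amide carried on an epoxide. C4 is the carbonyl carbon, and it bears the carbonyl oxygen, N1 and C7. N1 bears two hydrogens, and H1 is one of these two. C7 belongs to the epoxide, a ring of three atoms made up of C7, a methylene carbon and the ring oxygen. C7 also bears one hydrogen of its own and is a stereocentre. Now the changes, bond by bond. N1-H1 breaks and C7-H1 forms. C4-C7 breaks, and N1-C4 rises to a double bond. At the saddle point the reacting atoms H1, N1, C4 and C7 form a ring of four atoms.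

What do you have at the end? Two molecules. One is the parent epoxide `C1[CH2:7]O1`, whose C7 now bears two hydrogens, the former H1 among them. The other is isocyanic acid `[NH:1]=[C:4]=O`, with C4 doubly bound to N1 and to oxygen, and a single hydrogen on N1.

In this class one molecule passes through the saddle point; level, geometries and harmonic frequencies: B3LYP-D3(BJ)/def2-SVP, gas phase; both barriers count from the minimum at the reactant end of the path. The energy that vibrations keep at absolute zero, the zero-point energy, differs between starting point and saddle point: that difference is added to the electronic barrier. This step's barrier: 87.4 kcal/mol in electronic energy, 81.9 kcal/mol with zero-point energy; the correction is -5.5 kcal/mol. Four in five of 163 counted steps of the class show a correction from -6.6 kcal/mol to -3.5 kcal/mol, median -5.1 kcal/mol; this step's correction lies inside that range. Taking 5.1 kcal/mol off the electronic barrier of each of these steps gave the one with zero-point energy to within 1.6 kcal/mol in at least four cases in five: the margin to keep. Applied here the rule yields 82.3 kcal/mol, the calculation 81.9 kcal/mol; that leaves 0.4 kcal/mol, which is inside the margin.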